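Let us put the step on the board: `C[C:8]#[CH:2].N#CCO[BH:5]OCC#N>>C/[CH:8]=[CH:2]/[B:5](OCC#N)OCC#N`. Two bonds have to form, C2-B5 and C8-H5, and one has to break, B5-H5. C2 is the terminal carbon of the triple bond, C8 is the carbon that bears the methyl group, and B5 carries two oxygen atoms, each with a cyanomethyl arm. In the product C2-C8 is drawn as a double bond.

As drawn, from left to right, this step is a hydroboration of an alkyne by a free monomeric borane, boron and hydrogen adding to one side over four centres.

Now, how high is the barrier of this step? And when we say the barrier, which number do we mean: which kind of energy, which zero, which level? How far does the number move as we change each of these?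

We fix a convention and write down the setting, unless another is named: electronic energy, ωB97M-V/def2-TZVP//B3LYP-D3(BJ)/def2-SVP, the gas phase, with a barrier measured from the separated molecules. The calculation gives this step a barrier of 21.4 kcal/mol at ωB97M-V/def2-TZVP//B3LYP-D3(BJ)/def2-SVP in the gas phase, in electronic energy, above the separated molecules.

Now we walk through the kinds of energy, starting from this bare electronic value. The zero-point correction comes next, and with it the step has a barrier of 21.9 kcal/mol at ωB97M-V/def2-TZVP//B3LYP-D3(BJ)/def2-SVP in the gas phase, in electronic energy with zero-point energy, above the separated molecules. Taken as a shift, going from electronic energy to electronic energy with zero-point energy at B3LYP-D3(BJ)/def2-SVP in the gas phase moves the barrier, counted from the separated molecules, by 0.5 kcal/mol: the two values count as about the same. Enthalpy is our next stop, where we write a barrier of 21.2 kcal/mol at ωB97M-V/def2-TZVP//B3LYP-D3(BJ)/def2-SVP in the gas phase, in enthalpy, above the separated molecules. As a shift, going from electronic energy to enthalpy at B3LYP-D3(BJ)/def2-SVP in the gas phase moves the barrier, counted from the separated molecules, by 0.2 kcal/mol: the two values count as about the same.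

Then we cross to free energy, and the calculation places the step at a barrier of 34.1 kcal/mol at ωB97M-V/def2-TZVP//B3LYP-D3(BJ)/def2-SVP in the gas phase, in free energy (harmonic, 1 atm), above the separated molecules. On the same footing as before, going from electronic energy to free energy (harmonic, 1 atm) at B3LYP-D3(BJ)/def2-SVP in the gas phase raises the barrier, counted from the separated molecules, by 12.7 kcal/mol. The low modes get their own treatment in the next line on the board, which carries a barrier of 34.1 kcal/mol at ωB97M-V/def2-TZVP//B3LYP-D3(BJ)/def2-SVP in the gas phase, in free energy (low modes after Grimme, 1 atm), above the separated molecules.

Last comes the standard state. For a dissolved species, the standard state of a free energy is the reference concentration at which that species is taken to stand. On that reference the harmonic treatment shows a barrier of 32.2 kcal/mol at ωB97M-V/def2-TZVP//B3LYP-D3(BJ)/def2-SVP in the gas phase, in free energy (harmonic, 1 M), above the separated molecules. With the low modes after Grimme on the same reference, we arrive at a barrier of 32.2 kcal/mol at ωB97M-V/def2-TZVP//B3LYP-D3(BJ)/def2-SVP in the gas phase, in free energy (low modes after Grimme, 1 M), above the separated molecules. Written as a shift, going from electronic energy to free energy (low modes after Grimme, 1 M) at B3LYP-D3(BJ)/def2-SVP in the gas phase raises the barrier, counted from the separated molecules, by 10.8 kcal/mol.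

Now we return to the electronic energy and keep the structures as they are. What do other levels give on the same geometries? With the saddle point and the minima on both sides kept as optimised at B3LYP-D3(BJ)/def2-SVP, the barrier in electronic energy above the separated molecules in the gas phase comes to 19.3 kcal/mol at B3LYP-D3(BJ)/def2-SVP, 19.7 kcal/mol at M06-2X/6-31G(d), 22.1 kcal/mol at ωB97X-D/def2-TZVP and 21.4 kcal/mol at ωB97M-V/def2-TZVP. Against the level of the geometries, in electronic energy in the gas phase, the change from B3LYP-D3(BJ)/def2-SVP to M06-2X/6-31G(d)//B3LYP-D3(BJ)/def2-SVP moves the barrier, counted from the separated molecules, by 0.4 kcal/mol: the two values count as about the same. For the remaining comparison on the board, in electronic energy in the gas phase, the change from B3LYP-D3(BJ)/def2-SVP to ωB97X-D/def2-TZVP//B3LYP-D3(BJ)/def2-SVP raises the barrier, counted from the separated molecules, by 2.8 kcal/mol.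

Where does the step lead? The path closes with a -44.8 kcal/mol reaction energy at B3LYP-D3(BJ)/def2-SVP in the gas phase, in electronic energy, between the minima at the two ends of the path. The step delivers a -42.9 kcal/mol reaction energy at ωB97M-V/def2-TZVP//B3LYP-D3(BJ)/def2-SVP in the gas phase, in electronic energy, between the minima at the two ends of the path.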